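Put the dipole `FC(F)[C:7]#[N+:3][S-:8]` beside the imine `C/[CH:2]=[N:6]/C`. The starting structures are the same for both paths here; what differs is which end of the dipole meets which end of the imine. In the dipole, C7 carries the difluoromethyl group and is joined to N3, and N3 is joined to the sulfur S8. As drawn, S8 bears the formal negative charge and N3 the positive one. In the imine, C2 carries a methyl group and is double-bonded to N6, which carries the other methyl group. The dipole has two ends to offer, C7 and S8, and the imine has two atoms to meet them, C2 and N6.

Pair the ends one way and you get the carbon to dipole sulfur path, `FC(F)[C:7]#[N+:3][S-:8].C/[CH:2]=[N:6]/C>>C[C@@H:2]1[S:8][N:3]=[C:7](C(F)F)[N:6]1C`. Here C7-N6 forms and S8-C2 forms, and N6-C2 drops to a single bond. The product is `C[C@@H:2]1[S:8][N:3]=[C:7](C(F)F)[N:6]1C`, where the ring runs C2, S8, N3, C7, N6 and back to C2. In this ring, C2 is bonded to both S8 and N6.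

Now pair the ends the other way. The carbon to dipole carbon path: this way round is one of two ways in which these two partners could add; calculation alone does not settle which way such partners take in an experiment. Drawn out, it is `FC(F)[C:7]#[N+:3][S-:8].C/[CH:2]=[N:6]/C>>C[C@H:2]1[C:7](C(F)F)=[N:3][S:8][N:6]1C`. Here C7-C2 forms and S8-N6 forms, and C2-N6 drops to a single bond. The product is `C[C@H:2]1[C:7](C(F)F)=[N:3][S:8][N:6]1C`, where the ring runs C2, C7, N3, S8, N6 and back to C2. In this ring, the sulfur S8 stands between N3 and N6.

Both products are five-membered rings with one sulfur, two nitrogens and two carbons in the ring. In each of them N3 stands double-bonded to C7, and C2 is a ring carbon with a methyl group and a hydrogen. The two paths share their atoms and part company over the two new bonds.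

By bond order is meant the Wiberg bond order in the IAO basis, at B3LYP-D3(BJ)/def2-SVP. With that in hand, the questions are plain ones for anyone planning this addition. How far have the new bonds come at each transition state? How high is each barrier? Which pairing of ends comes out with the lower one? And what else differs between the two transition states?

Take the carbon to dipole sulfur path. The optimised structure has lengths of 2.04 Å for C7-N6 and 3.10 Å for S8-C2 at the transition state of the carbon to dipole sulfur path. The two forming bonds have made 20% of their change in bond order on average.

Now the other pairing, carbon to dipole carbon. Here the optimised structure has lengths of 2.13 Å for C7-C2 and 2.62 Å for S8-N6 at the transition state of the carbon to dipole carbon path. The two forming bonds have made 31% of their change in bond order on average.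

On to the energies. What follows is electronic energy at ωB97M-V/def2-TZVP on geometries from B3LYP-D3(BJ)/def2-SVP in the gas phase wherever nothing else is named, with each barrier counted from the separated molecules. Set the two paths side by side. Going from the carbon to dipole sulfur path to the carbon to dipole carbon path raises the barrier in electronic energy above the separated molecules at ωB97M-V/def2-TZVP//B3LYP-D3(BJ)/def2-SVP in the gas phase by 13.0 kcal/mol, from -0.4 kcal/mol to 12.6 kcal/mol. The carbon to dipole sulfur path is favoured over the carbon to dipole carbon path, of the paths computed.

Where do the two saddle points stand along their paths? The transition state is early in both paths. And what of the products? The reaction energy in electronic energy between the separate, relaxed molecules of the two sides at ωB97M-V/def2-TZVP//B3LYP-D3(BJ)/def2-SVP in the gas phase on the carbon to dipole sulfur path, -55.5 kcal/mol, is lower than that on the carbon to dipole carbon path, -46.2 kcal/mol. How evenly do the two new bonds share the work on each path? The synchronicity is the number for that. The synchronicity at the transition state of the carbon to dipole sulfur path, 0.66, is smaller than that at the transition state of the carbon to dipole carbon path, 0.87. A second look at the barriers comes from the method behind the geometries. The barrier in electronic energy above the separated molecules at B3LYP-D3(BJ)/def2-SVP in the gas phase on the carbon to dipole carbon path, 6.7 kcal/mol, is higher than that on the carbon to dipole sulfur path, -4.3 kcal/mol.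

Does the mean share of bond-order change at the transition state go along with the barrier here?

In this pair the lower barrier in electronic energy above the separated molecules at ωB97M-V/def2-TZVP//B3LYP-D3(BJ)/def2-SVP in the gas phase goes with the smaller mean share of their change in bond order that the two forming bonds have made at the transition state.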